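`C[C@H:3]([OH:1])[C@@H:2](N)O`

Notes on this fragmentation, one molecule in, two out. Reading the reactant as drawn: C2 carries an amino group and a hydroxyl group, C3 carries a methyl group and the hydroxyl oxygen O1, and H1 sits on O1. C2 and C3 are joined by a single bond, and each of them also has one hydrogen of its own.

The whole step as drawn: `C[C@H:3]([OH:1])[C@@H:2](N)O>>N[CH2:2]O.C[CH:3]=[O:1]`

Counting off the two sides, two bonds break and one forms. C2-C3 breaks. O1-H1 breaks. C2-H1 forms. C3-O1 rises to a double bond, which makes the carbonyl group of one fragment. The other fragment is built on C2, which keeps its amino and hydroxyl groups and now holds the former H1. The atoms H1, O1, C3 and C2 make up the ring of four atoms at the transition state.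

Here is what a forecaster would expect from these structures alone. The forecaster reasoned that a four-centre hydrogen shift was costly in itself. It thought the hydrogen must pass close to the axis of the breaking bond with poor orbital overlap. The forecaster judged the barrier from that cost.

The staging was a separate line of thought. The forecaster reasoned that stretching C2-C3 would leave C3 as an oxygen-stabilised cationic centre, since O1 still carried its hydrogen and could donate a lone pair. C2 would take on carbanion-like character. The amino and hydroxyl groups on C2 should stabilise that negative charge poorly. The forecaster argued that little charge should then build up on C2. It reasoned that the hydrogen on O1 would grow acidic and be relayed to C2 to quench that charge. The forecaster concluded that C2-C3 would be the leading coordinate. O1-H1 rupture and C2-H1 formation should complete in a later phase of the same pass. That would make a path of two stages over one saddle. The forecaster pictured C2-C3 largely broken at that saddle. H1 would still stand mostly on O1 there. Such a transition state should be central, roughly midway between reactant and products.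

Now the path itself. Conventions for these notes: barriers are counted from the minimum at the reactant end of the path; unless something else is named they are given in electronic energy, in the gas phase, at B3LYP-D3(BJ)/def2-SVP. For the bonds, the bond orders are of Wiberg's kind, in the IAO basis and the charges are IAO charges.

The three distances to keep an eye on are those from H1 to C2 and to O1, and the one between C2 and C3. 5% into the stretch of the path in which the bonds change, the electronic energy at B3LYP-D3(BJ)/def2-SVP in the gas phase stands at 39.9 kcal/mol above the minimum at the reactant end of the path; C2-H1 is 2.10 Å long (bond order 0.01), O1-H1 is 0.97 Å long (0.84), C2-C3 is 1.96 Å long (0.82).

Where does the transition state lie? The transition state comes at 39% of the stretch of the path in which the bonds change. And how do the three bonds stand there? 39% into the stretch of the path in which the bonds change, the electronic energy at B3LYP-D3(BJ)/def2-SVP in the gas phase stands at 91.9 kcal/mol above the minimum at the reactant end of the path; C2-H1 is 1.44 Å long (bond order 0.23), O1-H1 is 1.32 Å long (0.25), C2-C3 is 2.06 Å long (0.40). The forecast that H1 would still stand mostly on O1 at the saddle does not hold: by bond order, H1 is shared about equally between O1 and C2.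

The climb to this saddle comes out as a barrier of 91.9 kcal/mol in electronic energy above the minimum at the reactant end of the path at B3LYP-D3(BJ)/def2-SVP in the gas phase. Alongside it stands a barrier of 95.0 kcal/mol in electronic energy above the minimum at the reactant end of the path at ωB97M-V/def2-TZVP//B3LYP-D3(BJ)/def2-SVP in the gas phase. On the height, the blind forecast of 60.0 kcal/mol for the barrier in electronic energy above the minimum at the reactant end of the path at B3LYP-D3(BJ)/def2-SVP in the gas phase came out 31.9 kcal/mol too low. As for its place on the path, the blind forecast that the transition state would be central holds: judged by how far the bond changes have come, the transition state is central.

Do the bond changes run together or one after the other? O1-H1 is half changed at 33% of the stretch of the path in which the bonds change, C2-C3 is half changed at 36% of that stretch, and C2-H1 is half changed at 50% of that stretch. At the transition state, C2-H1 is less advanced than O1-H1; at the transition state, C2-H1 is less advanced than C2-C3. The blind forecast that C2-C3 would change before C2-H1 along the path has the numbers leaning in its favour: they put C2-C3 ahead, though not by enough on every measure for a firm call. Concerning the overall shape, the forecast that the path would run in two stages does not hold: the path has a single stage.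

One more look at the same three distances, on the far side of the saddle. 75% into the stretch of the path in which the bonds change, the electronic energy at B3LYP-D3(BJ)/def2-SVP in the gas phase stands at 56.7 kcal/mol above the minimum at the reactant end of the path; C2-H1 is 1.07 Å long (bond order 0.72), O1-H1 is 1.74 Å long (0.00), C2-C3 is 2.26 Å long (0.07).

The point at 75% of that stretch is not the path's end: its energy stands 49.1 kcal/mol above the minimum at the product end of the path. The step carries a 7.6 kcal/mol reaction energy in electronic energy between the minima at the two ends of the path at B3LYP-D3(BJ)/def2-SVP in the gas phase.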